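I start with the two molecules as drawn. The diene is `Br[C:6]([CH:5]=[CH2:3])=[CH2:7]`. Bromine sits on C6, an inner carbon of the four-carbon chain. C3 and C7 are the two methylene ends. C5 carries only a hydrogen. The other molecule is `CC/[CH:9]=[CH:1]/C=O`. Its reacting double bond is C9-C1. C9 bears an ethyl group. C1 bears the aldehyde group.

Now the product, `CC[C@@H:9]1[CH2:3][CH:5]=[C:6](Br)[CH2:7][C@H:1]1C=O`. I read off what has to happen. C3-C9 forms. C7-C1 forms. Those are the two new bonds. C3-C5 drops to a single bond. C6-C7 drops to a single bond. C9-C1 drops to a single bond. C5-C6 rises to a double bond. The product is a six-membered carbon ring with bromine still on C6, and with the ethyl and aldehyde groups on neighbouring ring carbons.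

At the saddle point the reacting atoms form a ring of six atoms. The diene is s-cis there, and the approach is exo. I take that as given and move on.

What is open? How high is the barrier of this step? And how does that number differ when the same stationary points are evaluated at other levels? I need a convention before any energy: barriers are counted from the separated molecules; unless something else is named they are given in electronic energy, in the gas phase, at B3LYP-D3(BJ)/def2-SVP.

I begin with the level at which the structures were optimised. The calculation finds a barrier of 12.1 kcal/mol in electronic energy above the separated molecules at B3LYP-D3(BJ)/def2-SVP in the gas phase. Next I keep that basis set and take the neighbouring level in the name list, where the result is a barrier of 22.6 kcal/mol in electronic energy above the separated molecules at B3LYP/def2-SVP//B3LYP-D3(BJ)/def2-SVP in the gas phase. Then a different small basis set, with a barrier of 11.1 kcal/mol in electronic energy above the separated molecules at B3LYP-D3(BJ)/6-31G(d)//B3LYP-D3(BJ)/def2-SVP in the gas phase. Then the triple-zeta basis set, and here I get a barrier of 16.3 kcal/mol in electronic energy above the separated molecules at B3LYP-D3(BJ)/def2-TZVP//B3LYP-D3(BJ)/def2-SVP in the gas phase. Two further levels remain. One of them yields a barrier of 18.4 kcal/mol in electronic energy above the separated molecules at M06-2X/def2-TZVP//B3LYP-D3(BJ)/def2-SVP in the gas phase. The other one yields a barrier of 13.5 kcal/mol in electronic energy above the separated molecules at PBE0-D3(BJ)/def2-TZVP//B3LYP-D3(BJ)/def2-SVP in the gas phase.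

Now the reaction energies, for two of the levels. The optimisation level has a reaction energy of -42.7 kcal/mol in electronic energy between the separate, relaxed molecules of the two sides at B3LYP-D3(BJ)/def2-SVP in the gas phase. The triple-zeta single points have a reaction energy of -34.2 kcal/mol in electronic energy between the separate, relaxed molecules of the two sides at B3LYP-D3(BJ)/def2-TZVP//B3LYP-D3(BJ)/def2-SVP in the gas phase.

Now the shifts against the geometry's own level, in the same order. In electronic energy in the gas phase, the change from B3LYP-D3(BJ)/def2-SVP to B3LYP/def2-SVP//B3LYP-D3(BJ)/def2-SVP raises the barrier, counted from the separated molecules, by 10.5 kcal/mol. In electronic energy in the gas phase, the change from B3LYP-D3(BJ)/def2-SVP to B3LYP-D3(BJ)/def2-TZVP//B3LYP-D3(BJ)/def2-SVP raises the barrier, counted from the separated molecules, by 4.2 kcal/mol. In electronic energy in the gas phase, the change from B3LYP-D3(BJ)/def2-SVP to M06-2X/def2-TZVP//B3LYP-D3(BJ)/def2-SVP raises the barrier, counted from the separated molecules, by 6.3 kcal/mol. In electronic energy in the gas phase, the change from B3LYP-D3(BJ)/def2-SVP to PBE0-D3(BJ)/def2-TZVP//B3LYP-D3(BJ)/def2-SVP raises the barrier, counted from the separated molecules, by 1.4 kcal/mol. Outside that comparison, ωB97M-V/def2-TZVP, which benchmarks usually find more accurate, gives this step a barrier of 19.0 kcal/mol and a reaction energy of -43.9 kcal/mol on the same geometries.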